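`C[C@@H](C1CC1)[CH:3]=[O+:1][BH-:5](C)C`

Two methyl groups and a hydrogen, H5, sit on boron B5 in the step drawn as `C[C@@H](C1CC1)[CH:3]=[O+:1][BH-:5](C)C>>C[C@@H](C1CC1)[CH2:3][O:1][B:5](C)C`. As drawn, from left to right, this step is a hydride shift from boron to carbon in the Lewis adduct of a borane and a carbonyl compound. The species on the left is built from dimethylborane and an aldehyde, joined at the carbonyl oxygen O1. O1 bears a formal positive charge, and B5 bears a formal negative charge and has four substituents; the two charges cancel in the adduct as a whole. C3 is the carbonyl carbon: it is doubly bonded to O1, carries one hydrogen and is attached to a stereogenic carbon. That neighbouring carbon bears a methyl group, a hydrogen and a cyclopropyl ring, a ring of three carbons. H5 passes from B5 to C3: H5-C3 forms and B5-H5 breaks in the same step. C3-O1 drops to a single bond. The species on the right has no formal charges: C3 carries two hydrogens, O1 is bonded to C3 and B5, and the three substituents of B5 are O1 and the two methyl groups. The barriers told here are electronic energies, all at B3LYP-D3(BJ)/def2-SVP; barriers are heights above the reactant at its lowest located minimum; the geometries are those optimised in the gas phase, and a solvent model enters by single-point energies on them. In a conductor-like polarizable continuum model of acetonitrile this step's barrier is 14.7 kcal/mol; in the SMD (solvation model based on density) continuum model of acetonitrile it is 15.6 kcal/mol: a change of +0.9 kcal/mol. With 257 steps of this class counted, this change of model moves the barrier by +0.6 kcal/mol in the median; +0.3 kcal/mol to +0.8 kcal/mol covers eight of ten steps; this step belongs to those counted and lies above that span. Where a further step of this class comes in, to get the barrier in the SMD model of acetonitrile, add 0.6 kcal/mol to the one in the conductor-like model of acetonitrile, plus or minus 0.3 kcal/mol, the farthest that the span runs from its median; that margin is on the change of model alone. With this step's own numbers the rule reads 14.7 kcal/mol plus 0.6 kcal/mol, or 15.3 kcal/mol, and the calculation in the SMD model of acetonitrile has 15.6 kcal/mol; the two lie 0.3 kcal/mol apart, inside the margin; with nothing added the gap would be 0.9 kcal/mol; a step past the span's end nearer the median may still be inside the margin, which goes by the longer side.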